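Notes to self on one step: `COc1cc[c:6]([O:4]/[C:9](C)=[N:8]/C)cc1>>COc1cc[c:6]([N:8](C)[C:9](C)=[O:4])cc1`. Start with the reactant, `C/[N:8]=[C:9](\C)[O:4][c:6]1ccc(OC)cc1`. C6 is a ring carbon and carries O4, and a methoxy group stands on the ring carbon opposite C6. O4 links C6 to C9. C9 carries a methyl group and is double-bonded to N8, and N8 carries a methyl group of its own. Now the product, `COc1cc[c:6]([N:8](C)[C:9](C)=[O:4])cc1`. N8 carries the ring through C6, its methyl group and C9, while C9 carries its methyl group and is double-bonded to O4. So the ring has changed partners, from O4 to N8. C6-N8 forms and C6-O4 breaks. O4-C9 rises to a double bond, and C9-N8 drops to a single bond.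

What stays open: how high is the saddle point between these two structures? When somebody quotes "the barrier" of this step, which number do they mean? How far does that number move when the energy is taken at another level on the same geometries, and how far when a surrounding medium comes in?

The convention for these notes comes before any number: barriers are counted from the reactant at its lowest located minimum; unless something else is named they are given in electronic energy, in the gas phase, at ωB97M-V/def2-TZVP//B3LYP-D3(BJ)/def2-SVP. On that footing the step has a barrier in electronic energy above the reactant at its lowest located minimum at ωB97M-V/def2-TZVP//B3LYP-D3(BJ)/def2-SVP in the gas phase that comes to 44.2 kcal/mol.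

Now the other levels, side by side on the same structures. With the saddle point and the minima on both sides kept as optimised at B3LYP-D3(BJ)/def2-SVP, the barrier in electronic energy above the reactant at its lowest located minimum in the gas phase comes to 43.3 kcal/mol at B3LYP-D3(BJ)/def2-SVP, 43.5 kcal/mol at B3LYP/6-31G(d), 47.3 kcal/mol at M06-2X/def2-TZVP and 44.2 kcal/mol at ωB97M-V/def2-TZVP. Counted against the level that produced the geometries, in electronic energy in the gas phase, the change from B3LYP-D3(BJ)/def2-SVP to B3LYP/6-31G(d)//B3LYP-D3(BJ)/def2-SVP moves the barrier, counted from the reactant at its lowest located minimum, by 0.2 kcal/mol, which counts as about the same. For the other comparison on my list, in electronic energy in the gas phase, the change from B3LYP-D3(BJ)/def2-SVP to M06-2X/def2-TZVP//B3LYP-D3(BJ)/def2-SVP raises the barrier, counted from the reactant at its lowest located minimum, by 4.0 kcal/mol.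

Last comes the medium, with two solvents and two continuum models for each. Going from the gas phase to a conductor-like polarizable continuum model of acetonitrile at B3LYP-D3(BJ)/def2-SVP, in electronic energy, lowers the barrier, counted from the reactant at its lowest located minimum, by 1.7 kcal/mol. With the other model of that solvent, going from the gas phase to the SMD (solvation model based on density) continuum model of acetonitrile at B3LYP-D3(BJ)/def2-SVP, in electronic energy, lowers the barrier, counted from the reactant at its lowest located minimum, by 1.9 kcal/mol. Turning to the second solvent, going from the gas phase to a conductor-like polarizable continuum model of toluene at B3LYP-D3(BJ)/def2-SVP, in electronic energy, moves the barrier, counted from the reactant at its lowest located minimum, by 0.9 kcal/mol, which counts as about the same. With its other model, going from the gas phase to the SMD (solvation model based on density) continuum model of toluene at B3LYP-D3(BJ)/def2-SVP, in electronic energy, lowers the barrier, counted from the reactant at its lowest located minimum, by 1.3 kcal/mol.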